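`CCC[N-:5]/[N+:7](C)=[N:3]/C.C[CH:1]=[CH2:2]`

How high is the barrier of this step, when one and the same saddle point seems to carry so many different numbers?

Let us begin with the ring of atoms in which the bonds change. It has five members: the three nitrogens N5, N7 and N3, and the two alkene carbons C1 and C2. The step as drawn is `CCC[N-:5]/[N+:7](C)=[N:3]/C.C[CH:1]=[CH2:2]>>CCC[N:5]1[N:7](C)[N:3](C)[C@H:1](C)[CH2:2]1`. The step drawn here, read from left to right, is a 1,3-dipolar cycloaddition of an azimine to an alkene.

Read the left side carefully. N5 carries the negative charge and the propyl group, N7 carries the positive charge and a methyl group, and N3 carries the other methyl group. On the alkene, C1 bears the methyl group and C2 is the methylene end. Two bonds form, N3-C1 and N5-C2, and they close the ring. N3-N7 drops to a single bond, and C1-C2 drops to a single bond as well. The saddle point between the two sides has the endo shape.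

Now to your question, which is really three. How high does this saddle point stand above the separated molecules? What happens to that height when the kind of energy changes? And what happens when the level of theory changes?

We need a convention before any number: unless the sentence names something else, read every energy as electronic energy at ωB97M-V/def2-TZVP on geometries from B3LYP-D3(BJ)/def2-SVP in the gas phase and every barrier as measured from the separated molecules. On that convention, the step has a barrier that comes to 27.2 kcal/mol in electronic energy above the separated molecules at ωB97M-V/def2-TZVP//B3LYP-D3(BJ)/def2-SVP in the gas phase.

Now walk from this bare value through the other kinds of energy. The first stop is a barrier that comes to 28.7 kcal/mol in electronic energy with zero-point energy above the separated molecules at ωB97M-V/def2-TZVP//B3LYP-D3(BJ)/def2-SVP in the gas phase. The same comparison can be made at the level that supplied the geometries: going from electronic energy to electronic energy with zero-point energy at B3LYP-D3(BJ)/def2-SVP in the gas phase raises the barrier, counted from the separated molecules, by 1.5 kcal/mol. The next stop is a barrier that comes to 27.9 kcal/mol in enthalpy above the separated molecules at ωB97M-V/def2-TZVP//B3LYP-D3(BJ)/def2-SVP in the gas phase. Beside it stands the matching comparison: going from electronic energy to enthalpy at B3LYP-D3(BJ)/def2-SVP in the gas phase moves the barrier, counted from the separated molecules, by 0.7 kcal/mol: the two values count as about the same. Then comes a barrier that comes to 41.6 kcal/mol in free energy (harmonic, 1 atm) above the separated molecules at ωB97M-V/def2-TZVP//B3LYP-D3(BJ)/def2-SVP in the gas phase. Its companion at the geometry's level is this: going from electronic energy to free energy (harmonic, 1 atm) at B3LYP-D3(BJ)/def2-SVP in the gas phase raises the barrier, counted from the separated molecules, by 14.4 kcal/mol. A different treatment of the low modes then brings a barrier that comes to 41.9 kcal/mol in free energy (low modes after Grimme, 1 atm) above the separated molecules at ωB97M-V/def2-TZVP//B3LYP-D3(BJ)/def2-SVP in the gas phase.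

One more choice remains. A standard state for dissolved species is the fixed reference concentration at which each of them is counted. With that reference, the step has a barrier that comes to 39.7 kcal/mol in free energy (harmonic, 1 M) above the separated molecules at ωB97M-V/def2-TZVP//B3LYP-D3(BJ)/def2-SVP in the gas phase. The final stop on this walk is a barrier that comes to 40.0 kcal/mol in free energy (low modes after Grimme, 1 M) above the separated molecules at ωB97M-V/def2-TZVP//B3LYP-D3(BJ)/def2-SVP in the gas phase.

Now hold the structures still and change only the method behind the energy. Keeping the structures of the saddle point and of the minima on both sides as B3LYP-D3(BJ)/def2-SVP gave them, the barrier in electronic energy above the separated molecules in the gas phase is 21.9 kcal/mol at B3LYP-D3(BJ)/def2-SVP, 30.8 kcal/mol at B3LYP/6-31G(d), 26.4 kcal/mol at ωB97X-D/6-311+G(d,p), 24.6 kcal/mol at ωB97X-D/def2-SVP and 27.2 kcal/mol at ωB97M-V/def2-TZVP.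

Take the other levels one at a time. To start, with B3LYP-D3(BJ)/def2-SVP as the reference, B3LYP/6-31G(d)//B3LYP-D3(BJ)/def2-SVP gives a barrier, counted from the separated molecules, that is 8.9 kcal/mol higher, in electronic energy in the gas phase. Next, with B3LYP-D3(BJ)/def2-SVP as the reference, ωB97X-D/6-311+G(d,p)//B3LYP-D3(BJ)/def2-SVP gives a barrier, counted from the separated molecules, that is 4.5 kcal/mol higher, in electronic energy in the gas phase. Then, with B3LYP-D3(BJ)/def2-SVP as the reference, ωB97X-D/def2-SVP//B3LYP-D3(BJ)/def2-SVP gives a barrier, counted from the separated molecules, that is 2.7 kcal/mol higher, in electronic energy in the gas phase.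

Where does the step lead, once the ring is closed? The step has a reaction energy of -27.5 kcal/mol in electronic energy between the minima at the two ends of the path at B3LYP-D3(BJ)/def2-SVP in the gas phase. The step also has a reaction energy of -31.8 kcal/mol in electronic energy between the minima at the two ends of the path at ωB97M-V/def2-TZVP//B3LYP-D3(BJ)/def2-SVP in the gas phase.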